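The groups around the reacting atoms can be read directly from the reaction as drawn: `CC(=O)[N-:7]/[N+:2](C)=[N:8]/C.c1csc([C:6]#[CH:3])c1>>CC(=O)[N:7]1[N:2](C)[N:8](C)[CH:3]=[C:6]1c1cccs1`. In the nitrogen partner, `C/[N:8]=[N+:2](\C)[N-:7]C(C)=O`, three nitrogens form a chain. N7, at one end, carries an acetyl group and the formal negative charge, and a single bond joins it to N2. The central atom, N2, carries a methyl group and the formal positive charge. N8, at the other end of the chain, carries the second methyl group and is joined to N2 by a double bond. The other partner, `[CH:3]#[C:6]c1cccs1`, is a terminal alkyne. C3 carries a hydrogen, and C6 carries a thienyl group, attached through the ring carbon next to sulfur.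

The chain has two ends and the alkyne has two carbons, so two pairings can be drawn. The product `CC(=O)[N:7]1[C:6](c2cccs2)=[CH:3][N:8](C)[N:2]1C` shows which one this step takes: N8 is bonded to C3, the carbon with the hydrogen, and N7 is bonded to C6, the carbon with the thienyl group. Two bonds form in this step, N8-C3 and N7-C6. The double bond N8-N2 drops to a single bond. C3-C6, drawn triple in the alkyne, is drawn double in the product.

The product contains a five-membered ring of three nitrogens in a row and two carbons. Each ring nitrogen carries one group outside the ring: the acetyl group on N7 and a methyl group on each of N2 and N8. The acetyl and thienyl groups stand on neighbouring ring atoms, N7 and C6, and C3 retains its hydrogen. The formal charges of the nitrogen partner are absent from the drawn product, where every atom is neutral. No bond within the acetyl group or the thienyl ring changes in the drawing.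

Each number in a solvent rests on single points at the gas-phase geometries, in electronic energy at B3LYP-D3(BJ)/def2-SVP, and is set against the gas phase; the barrier is counted from the complex of the two partners; up to 0.5 kcal/mol counts as about the same. The calculation finds a barrier of 14.0 kcal/mol in the gas phase. In acetonitrile the conductor-like model raises the barrier by 2.9 kcal/mol and SMD raises it by 2.2 kcal/mol. In toluene the conductor-like model raises the barrier by 1.6 kcal/mol and SMD raises it by 0.3 kcal/mol: the second counts as about the same as in the gas phase. Acetonitrile leaves the barrier 1.3 kcal/mol above where toluene leaves it, both in the conductor-like model. By charge is meant the IAO charge. The labelled atoms are N7, N2 and N8 of the nitrogen chain and C3 and C6 of the alkyne, and at them N8-C3 and N7-C6 form, N8-N2 drops to a single bond and C3-C6 is drawn double in the product. At the transition state the labelled atoms bear 0.23 e less charge, signs aside, than at the reactant end of the path. Take 100 steps computed alike whose labelled atoms bear over 0.10 e less charge, signs aside, at the transition state: acetonitrile in the conductor-like model lowers the barrier in 31 of them, leaves it about the same in 35 and raises it in 34; this step is among the 34 with the higher barrier; in SMD acetonitrile raises this step's barrier.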